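In the step `[Pd+:2]([c:4]1nnn(c1)C[C@H]1CN(C(=O)O1)c1cc(F)c(cc1)C1CCS(CC=1)(=O)=O)(<-[OH:5][B-:6]1([c:1]2ccc(cc2)F)OCCO1)<-[P:3](C)(C)c1ccccc1>>[Pd:2]([c:1]1ccc(cc1)F)([c:4]1nnn(C[C@@H]2OC(N(C2)c2cc(F)c(C3=CCS(=O)(=O)CC3)cc2)=O)c1)(<-[P:3](c1ccccc1)(C)C)<-[OH:5][B:6]1OCCO1`, Pd2-C1 forms and C1-B6 breaks. The step is the transmetalation of an aryl boronate to palladium. Pd2 carries dimethylphenylphosphine through P3, and the triazolyl carbon C4 sits on the same metal. C1 already touches Pd2 at the start, though the drawing shows no bond between the two. O5 is a hydroxyl oxygen bonded to both Pd2 and B6, and B6 also holds the two oxygens of a five-membered glycol ring together with the fluorophenyl group. Behind the energies and coordinates stands OrbMol v2 (a neural network potential).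

The forecaster read the complex as well organised, with O5 already bridging metal and boron, and judged that the aryl group had only to slide across while B6 turned three-coordinate. The fluorine para to C1 was thought to take a little from the donor power of the aryl group, yet the anionic boronate still looked a good donor towards an electrophilic cationic metal. The forecaster also reasoned that, in the gas phase, the collapse of a zwitterionic pairing into neutral palladium and boron partners would help the transfer. Against this it weighed the strained ring of palladium, oxygen, boron and carbon and the cost of placing C1 opposite the strongly donating phosphine, and it settled on a moderate barrier. For the end it counted a full metal to carbon bond and a trigonal boron fed by its oxygens, set against the lost boron to carbon bond and a weak neutral donor O5 opposite C4, and it foresaw a moderately downhill step. At the transition state it pictured C1-B6 clearly stretched and the Pd2 to C1 contact tightened, yet still longer than the final bond, held back by the phosphine opposite.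

The scale is gas-phase electronic energy, from the starting minimum, where nothing else is named. The calculation locates a saddle point 8.1 kcal/mol above the start in electronic energy. The barrier comes from a single initial conformer. On the barrier in electronic energy the forecaster gave 11.0 kcal/mol, which is 2.9 kcal/mol too high. The step also has a free energy barrier of 7.6 kcal/mol at 298 K (low modes after Grimme) and a return barrier of 15.2 kcal/mol in electronic energy. Counted from the start, the final form is 7.1 kcal/mol lower in electronic energy, and the free energy of the step at 298 K comes to -6.7 kcal/mol. The guess of -9.0 kcal/mol for the end minus the start in electronic energy was 1.9 kcal/mol too low. The potential approximates ωB97M-V in def2-TZVPD. Turning to the geometry, around Pd2, C1 faces P3 and O5 faces C4 at the saddle point. Pd2-C1 is 2.40 Å in the first minimum, 2.14 Å at the saddle and 2.02 Å in the second minimum. For the forming bond at the transition state the forecast came to 2.22 Å, 0.08 Å too long. C1-B6 is 1.64 Å in the first minimum and 1.98 Å at the transition state. On the breaking bond at the saddle point the forecaster gave 1.87 Å, which is 0.11 Å too short. B6-O5 is 1.56 Å in the first minimum, 1.46 Å in the transition structure and 1.38 Å in the second minimum, and at the transition state the total of the angles between the oxygens at B6 comes to 341°; it is 324° in the first minimum and 360° in the second minimum. The angle C1-Pd2-O5 runs from 69° through 80° at the saddle point to 90°, and Pd2-C4 is 1.98 Å at all three points. In the first minimum Pd2-O5 is 2.10 Å, at the saddle point 2.14 Å. No further arrangement of the groups round palladium was computed.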